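`C[CH:4]=[C:9]=O.Fc1cc(F)cc([CH:8]=[O:3])c1>>C[C@H:4]1[C:9](=O)[O:3][C@H:8]1c1cc(F)cc(F)c1`

`C[CH:4]=[C:9]=O.FC(F)[CH:8]=[O:3]>>C[C@@H:4]1[C:9](=O)[O:3][C@@H:8]1C(F)F`

As drawn, from left to right, either reaction is a [2+2] cycloaddition of a ketene with a carbonyl compound to a beta-lactone.

Both reactions start from the same ketene. Its C4 carries a methyl group and a hydrogen and is double-bonded to C9, and C9 is double-bonded to the ketene oxygen. The partner in each case is an aldehyde, with the carbonyl group C8-O3 and a hydrogen on C8. Two bonds form, C4-C8 and C9-O3, and as drawn none breaks. C4-C9 drops to a single bond and C8-O3 drops to a single bond.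

The one group that is changed stands on C8, an atom that gains a bond. In the 3,5-difluorophenyl member, C8 carries a phenyl ring with a fluorine atom at each of the two meta positions, four bonds from C8. In the difluoromethyl member, C8 carries a carbon with two fluorine atoms and one hydrogen, which places each fluorine two bonds from C8.

Each product holds a four-membered ring. This ring runs from C4 through C9, O3 and C8 back to C4. In it, C9 carries the carbonyl oxygen, C4 the methyl group and a hydrogen, and C8 a hydrogen and the changed group.

At 1.0 kcal/mol or less a gap counts as too close to call; electronic energy and the gas phase hold for every barrier here; the geometries come from B3LYP-D3(BJ)/def2-SVP for both levels; both members' barriers are counted from the separated molecules.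

At B3LYP/def2-SVP the calculation gives 24.7 kcal/mol for the 3,5-difluorophenyl member and 22.5 kcal/mol for the difluoromethyl member: the difluoromethyl member has the lower one, by 2.2 kcal/mol.

For the 3,5-difluorophenyl member the barrier at B3LYP-D3(BJ)/def2-SVP is 18.8 kcal/mol, for the difluoromethyl member it is 17.1 kcal/mol; the gap is 1.7 kcal/mol, and the lower barrier is the difluoromethyl member's.

Going from B3LYP/def2-SVP to B3LYP-D3(BJ)/def2-SVP, the barrier of the 3,5-difluorophenyl member moves by -5.9 kcal/mol, that of the difluoromethyl member by -5.4 kcal/mol: the gap (the difluoromethyl member's barrier less the 3,5-difluorophenyl member's) goes from -2.2 kcal/mol to -1.7 kcal/mol and so moves by 0.5 kcal/mol.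

With 461 pairs of 357 reactions of this class counted, 5.6 kcal/mol is the median size of a barrier's move and 0.7 kcal/mol that of a gap's; eight of ten gaps move by 1.4 kcal/mol or less; of the 356 pairs whose gap is called at B3LYP/def2-SVP, the order is kept at B3LYP-D3(BJ)/def2-SVP by 318, turned round by 1 and too close to call for 37; the count holds this pair too.

Where a further pair of the class comes in, what the gap is at B3LYP/def2-SVP serves as the estimate at B3LYP-D3(BJ)/def2-SVP, and 1.4 kcal/mol is what eight of ten keep within; a single barrier is another matter: its median move, 5.6 kcal/mol, is at least twice the gap's, 0.7 kcal/mol; none of these numbers says how accurate either level is.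

This pair's own move of the gap, 0.5 kcal/mol, lies within the 1.4 kcal/mol of eight in ten; the difluoromethyl member has the lower barrier at B3LYP/def2-SVP and at B3LYP-D3(BJ)/def2-SVP alike: the order holds.

How often such an estimate holds was counted on some computed cases of the class; for further cases it may hold less often.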